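`C[C:8]1=[C:6](c2ccccn2)[CH2:7]S[CH2:4]1`

One bond has to be made, H7-H4, and two have to be broken, H7-C7 and C4-H4, in the step `C[C:8]1=[C:6](c2ccccn2)[CH2:7]S[CH2:4]1>>C[c:8]1[c:6](-c2ccccn2)[cH:7]s[cH:4]1.[H][H]`. As drawn, from left to right, this step is a loss of dihydrogen from a five-membered ring (a 1,4-elimination across the ring). The ring of the reactant holds five atoms: the sulfur, C4, C7, C6 and C8. C4 and C7 are the two ring carbons bonded to sulfur, and each gives up one hydrogen, H4 from C4 and H7 from C7. C6 and C8 share the double bond of the ring. C6 bears the pyridine ring, joined through the carbon next to its nitrogen, and C8 bears the methyl group. The five ring atoms stay bonded in the same sequence. Drawn with localised bonds, C7-C6 and C8-C4 gain double-bond character in the product, and C6-C8 drops to a single bond.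

How high is the saddle point that links these two sides? How far does that number differ from one level to another on the same structures? And what is the energy of the whole step at each level? The saddle point and the minima on both sides were optimised at B3LYP-D3(BJ)/def2-SVP in the gas phase; every other level below is a single point on those structures. The level is B3LYP-D3(BJ)/def2-SVP in the gas phase, the energies are given in electronic energy and a barrier is counted from the reactant at its lowest located minimum, unless something else is named.

Five other levels stand beside the geometry's own, taken one functional after another. What does each of them do to the barrier? First, set against B3LYP-D3(BJ)/def2-SVP, B3LYP/def2-SVP//B3LYP-D3(BJ)/def2-SVP raises the barrier, counted from the reactant at its lowest located minimum, by 2.2 kcal/mol; both barriers are in electronic energy in the gas phase. Next, set against B3LYP-D3(BJ)/def2-SVP, PBE0-D3(BJ)/def2-SVP//B3LYP-D3(BJ)/def2-SVP moves the barrier, counted from the reactant at its lowest located minimum, by 0.3 kcal/mol: the two values count as about the same; both barriers are in electronic energy in the gas phase. Then, set against B3LYP-D3(BJ)/def2-SVP, PBE0-D3(BJ)/def2-TZVP//B3LYP-D3(BJ)/def2-SVP lowers the barrier, counted from the reactant at its lowest located minimum, by 1.3 kcal/mol; both barriers are in electronic energy in the gas phase. Fourth in the series, set against B3LYP-D3(BJ)/def2-SVP, ωB97M-V/def2-TZVP//B3LYP-D3(BJ)/def2-SVP raises the barrier, counted from the reactant at its lowest located minimum, by 2.5 kcal/mol; both barriers are in electronic energy in the gas phase. Last, set against B3LYP-D3(BJ)/def2-SVP, ωB97X-D/def2-SVP//B3LYP-D3(BJ)/def2-SVP raises the barrier, counted from the reactant at its lowest located minimum, by 5.1 kcal/mol; both barriers are in electronic energy in the gas phase.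

Now the barriers themselves, in the same order of levels, with the geometry's own level at the head. The starting value is a barrier of 59.6 kcal/mol in electronic energy above the reactant at its lowest located minimum at B3LYP-D3(BJ)/def2-SVP in the gas phase. Beside it stands a barrier of 61.8 kcal/mol in electronic energy above the reactant at its lowest located minimum at B3LYP/def2-SVP//B3LYP-D3(BJ)/def2-SVP in the gas phase. Then comes a barrier of 59.3 kcal/mol in electronic energy above the reactant at its lowest located minimum at PBE0-D3(BJ)/def2-SVP//B3LYP-D3(BJ)/def2-SVP in the gas phase, and after it a barrier of 58.3 kcal/mol in electronic energy above the reactant at its lowest located minimum at PBE0-D3(BJ)/def2-TZVP//B3LYP-D3(BJ)/def2-SVP in the gas phase. The series closes with a barrier of 62.1 kcal/mol in electronic energy above the reactant at its lowest located minimum at ωB97M-V/def2-TZVP//B3LYP-D3(BJ)/def2-SVP in the gas phase and a barrier of 64.7 kcal/mol in electronic energy above the reactant at its lowest located minimum at ωB97X-D/def2-SVP//B3LYP-D3(BJ)/def2-SVP in the gas phase.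

The whole step, from the ring that still holds H4 and H7 to the two products, is taken in the same order. Its balance is a reaction energy that comes to 16.0 kcal/mol in electronic energy between the separate, relaxed molecules of the two sides at B3LYP-D3(BJ)/def2-SVP in the gas phase. Beside it stands a reaction energy that comes to 14.3 kcal/mol in electronic energy between the separate, relaxed molecules of the two sides at B3LYP/def2-SVP//B3LYP-D3(BJ)/def2-SVP in the gas phase. Then comes a reaction energy that comes to 19.5 kcal/mol in electronic energy between the separate, relaxed molecules of the two sides at PBE0-D3(BJ)/def2-SVP//B3LYP-D3(BJ)/def2-SVP in the gas phase, and after it a reaction energy that comes to 16.7 kcal/mol in electronic energy between the separate, relaxed molecules of the two sides at PBE0-D3(BJ)/def2-TZVP//B3LYP-D3(BJ)/def2-SVP in the gas phase. The series closes with a reaction energy that comes to 15.9 kcal/mol in electronic energy between the separate, relaxed molecules of the two sides at ωB97M-V/def2-TZVP//B3LYP-D3(BJ)/def2-SVP in the gas phase and a reaction energy that comes to 19.4 kcal/mol in electronic energy between the separate, relaxed molecules of the two sides at ωB97X-D/def2-SVP//B3LYP-D3(BJ)/def2-SVP in the gas phase.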